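`CO[C:6]([O:8][CH2:1][C:4]([Si](C)(C)C)=[CH2:7])=[S:5]>>CO[C:6](=[O:8])[S:5][CH2:7][C:4]([Si](C)(C)C)=[CH2:1]`

`CO[C:6]([O:8][CH2:1][C:4](c1ccccc1)=[CH2:7])=[S:5]>>CO[C:6](=[O:8])[S:5][CH2:7][C:4](c1ccccc1)=[CH2:1]`

Read from left to right, both reactions drawn here are of one class: each is a [3,3] rearrangement of an O-allylic thiono compound to the S-allylic thiolo compound, drawn as one step.

One change separates the two structures: the group on C4, a silicon with three methyl groups in the trimethylsilyl member and a benzene ring, attached through one ring carbon, in the phenyl member. The rest is drawn alike in both. Each starting molecule has C6 carrying a methoxy group, a double bond to S5 and a single bond to O8. O8 is attached to the methylene carbon C1, C1 is attached to C4, and C4 has a double bond to the terminal methylene carbon C7. The reacting atoms make a chain of six: S5, C6, O8, C1, C4, C7. In both reactions, S5-C7 forms and O8-C1 breaks. C6-O8 rises to a double bond and S5-C6 drops to a single bond. C1-C4 rises to a double bond and C4-C7 drops to a single bond. The changed group stays bonded to C4, the middle carbon of the three-carbon unit. That puts it on an atom next to C1 and next to C7, the two carbons where a bond is lost and a bond is made. In each product, C6 is a carbonyl carbon bearing the methoxy group and S5, S5 is bonded to C7, and C1 is the terminal methylene carbon, double-bonded to C4.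

No structure is optimised anew for either level: the geometries are those of B3LYP-D3(BJ)/def2-SVP; the kind of energy and the medium stay the same throughout: electronic energy, in the gas phase; the zero of both barriers is the reactant at its lowest located minimum; a gap is called only where it is larger than 1.0 kcal/mol.

The barriers at B3LYP-D3(BJ)/def2-SVP are 25.1 kcal/mol for the trimethylsilyl member and 23.7 kcal/mol for the phenyl member: the two lie 1.4 kcal/mol apart, and the phenyl member has the lower barrier.

At B3LYP-D3(BJ)/def2-TZVP, the trimethylsilyl member has a barrier of 24.3 kcal/mol and the phenyl member one of 22.8 kcal/mol; between the two lies a gap of 1.5 kcal/mol, the phenyl member being the lower.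

Between B3LYP-D3(BJ)/def2-SVP and B3LYP-D3(BJ)/def2-TZVP the two barriers move by -0.8 kcal/mol (the trimethylsilyl member) and -0.9 kcal/mol (the phenyl member); with its sign, as the phenyl member's barrier less the trimethylsilyl member's, the gap reads -1.4 kcal/mol and then -1.5 kcal/mol: a move of 0.1 kcal/mol.

Across 143 counted pairs of 121 reactions in this class, by size, the median move is 1.4 kcal/mol for a barrier and 0.3 kcal/mol for a gap, and eight gaps of ten move by 0.8 kcal/mol or less; 79 of the pairs have a gap that is called at B3LYP-D3(BJ)/def2-SVP: at B3LYP-D3(BJ)/def2-TZVP the order is kept in 63 of these, turned round in none and too close to call in 16; this pair is among those counted.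

If a further pair of this class is in question, the gap at B3LYP-D3(BJ)/def2-TZVP is estimated as the gap at B3LYP-D3(BJ)/def2-SVP, plus or minus 0.8 kcal/mol in eight cases of ten; the barriers themselves move at least twice as far: 1.4 kcal/mol in the median against 0.3 kcal/mol; how true either level is lies outside these numbers.

For this pair the gap's move is 0.1 kcal/mol: within the 0.8 kcal/mol of eight in ten; the order of the two holds, with the phenyl member the lower at B3LYP-D3(BJ)/def2-SVP as at B3LYP-D3(BJ)/def2-TZVP.

How often such an estimate holds was counted on some computed cases of the class; for further cases it may hold less often.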